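Read the groups at the reacting atoms off this drawing: `CS[C:9](=[S:4])[O:2][CH2:7][C@@H:5](C)C(C)C>>CS[C:9]([SH:4])=[O:2].CC(C)[C:5](C)=[CH2:7]`. As drawn, from left to right, this step is a Chugaev elimination. What sits on C9? You find a methylsulfanyl group, a double bond to S4 and a single bond to O2. O2 is bonded to C7, a methylene carbon, and C7 is bonded to C5. And what does C5 carry? It bears a methyl group, an isopropyl group and H5. That is the whole left side, one molecule. How many molecules stand on the right? Two. In one of them, C9 bears the methylsulfanyl group, a double bond to O2 and a single bond to S4, and S4 carries the former H5. The other is an alkene, with a double bond between C5 and C7; C5 bears the methyl and isopropyl groups, and C7 is the methylene end. Which bonds change on the way across? H5 passes from C5 to S4: H5-S4 forms and H5-C5 breaks. C7-O2 breaks as well. C5-C7 rises to a double bond, O2-C9 rises to a double bond, and C9-S4 drops to a single bond. The six atoms H5, S4, C9, O2, C7 and C5 form the ring of the transition state. Reaction energies are differences between the separate, relaxed molecules of the two sides; both levels are run on one set of geometries, from B3LYP-D3(BJ)/def2-SVP; the comparison is of electronic energies in the gas phase. From B3LYP-D3(BJ)/def2-SVP to ωB97M-V/def2-TZVP this step's reaction energy goes from 12.0 kcal/mol to 9.7 kcal/mol, a shift of -2.3 kcal/mol. For this class (148 counted steps), the shift has a median of -2.2 kcal/mol, eight of ten from -3.2 kcal/mol to -0.7 kcal/mol; this step is among those counted and lies inside that span. As to a further step of the class, the estimate of the reaction energy at ωB97M-V/def2-TZVP is the value at B3LYP-D3(BJ)/def2-SVP less 2.2 kcal/mol, usually to within 1.5 kcal/mol, that span's farthest reach from its median; what the margin covers is the shift's spread among the counted steps, not the error of either level. Worked on this step, 12.0 kcal/mol less 2.2 kcal/mol makes 9.8 kcal/mol; the calculation at ωB97M-V/def2-TZVP has 9.7 kcal/mol, a gap of 0.1 kcal/mol, inside the margin.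

How often such an estimate holds was counted on some computed cases of the class; for further cases it may hold less often.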